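When `C[C@]1(F)C=CC1=O` opens, what barrier goes with the E-alkene and what barrier goes with the Z-alkene?

Good question, and it starts with what the two paths share. Both leave from one and the same structure, so let us draw it with its labels: `C[C@:8]1(F)[CH:3]=[CH:4][C:7]1=O`. The molecule holds a ring of four atoms. C8 carries a methyl group and a fluorine, C3 and C4 share the ring's double bond, and C7 carries the carbonyl oxygen.

Now the fork. On one side stands `C[C@:8]1(F)[CH:3]=[CH:4][C:7]1=O>>C/[C:8](F)=[CH:3]\[CH:4]=[C:7]=O`, on the other `C[C@:8]1(F)[CH:3]=[CH:4][C:7]1=O>>C/[C:8](F)=[CH:3]/[CH:4]=[C:7]=O`. Read the two drawings atom by atom and you find the same bond changes on each. C7-C8 breaks, and the ring is gone. C3-C8 rises to a double bond, C4-C3 drops to a single bond, and C7-C4 rises to a double bond. The paths go by different names, then, and those names come from the new alkene: `C/C(F)=C\C=C=O` is the E-alkene and `C/C(F)=C/C=C=O` is the Z-alkene.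

That leaves three things open. How far has the breaking bond come at each transition state? How high is each barrier above the shared reactant? And does anything in the structures of the two saddle points set them apart?

Take the breaking bond, and keep in mind that the bond orders are of Wiberg's kind, in the IAO basis, at B3LYP-D3(BJ)/def2-SVP. Start with the E-alkene path: C7-C8 has covered 59% of the way to its product bond order at the E-alkene transition state. Now the other path: C7-C8 has covered 58% of the way to its product bond order at the Z-alkene transition state. As for the place of the saddle point along the path, the transition state is central in both paths.

Next come the energies, and for all of them unless the sentence names something else, read every energy as electronic energy at ωB97M-V/def2-TZVP on geometries from B3LYP-D3(BJ)/def2-SVP in the gas phase and every barrier as measured from the reactant at its lowest located minimum. Put the two paths side by side: from the Z-alkene path to the E-alkene path the barrier in electronic energy above the reactant at its lowest located minimum at ωB97M-V/def2-TZVP//B3LYP-D3(BJ)/def2-SVP in the gas phase goes down by 8.6 kcal/mol, from 37.2 kcal/mol to 28.6 kcal/mol. The E-alkene path is favoured over the Z-alkene path, of the paths computed.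

Can the breaking bond tell the two saddle points apart? Set next to each other, the share of its change in bond order that C7-C8 has made at the Z-alkene transition state, 58%, and that at the E-alkene transition state, 59%, are about the same.

What about the two products, each counted against the shared ring? The reaction energy in electronic energy between the reactant and the product, each at its lowest located minimum at ωB97M-V/def2-TZVP//B3LYP-D3(BJ)/def2-SVP in the gas phase on the E-alkene path, -3.3 kcal/mol, is higher than that on the Z-alkene path, -5.3 kcal/mol.

One more view remains, from the method that supplied the geometries, and you can compare it with the gap above for yourself. There, the barrier in electronic energy above the reactant at its lowest located minimum at B3LYP-D3(BJ)/def2-SVP in the gas phase on the Z-alkene path, 33.1 kcal/mol, is higher than that on the E-alkene path, 24.6 kcal/mol.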